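The forecaster could see the drawn structures, the bonds that change, the level and the medium, and it could see no number of the calculation. The step as drawn is `COC(=O)[C:9]1=[C:6](C(F)(F)F)[N:3](C)[C:5](=[O:2])[C:4]1=O>>COC(=O)[C:9](/[C:6](C(F)(F)F)=[N:3]/C)=[C:4]=O.[C-:5]#[O+:2]`.

The step drawn here, read from left to right, is a loss of carbon monoxide from a pyrrole-2,3-dione to an imidoylketene.

What do the structures show? The reactant holds a five-membered ring of C9, C6, N3, C5 and C4. C9 carries the ester group, C6 the trifluoromethyl group and N3 a methyl group. C4 and C5 each carry a carbonyl oxygen, and the one on C5 is O2. N3-C5 and C5-C4 break, so C5 leaves with O2 as carbon monoxide. In the open chain on the right, N3-C6 rises to a double bond, C4-C9 rises to a double bond, and C9-C6 drops to a single bond, while in the carbon monoxide C5-O2 rises to a triple bond.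

How far should each breaking bond stretch at the transition state? The forecaster reasoned that C5-C4 joins two carbonyl carbons and should be weak. It expected that bond to be stretched a long way. The forecaster argued that the lone pair on N3 would stabilize the departing C5, so that N3-C5 would resist cleavage. It expected that bond to be stretched only modestly from its amide length.

How high should the barrier be? The forecaster reasoned that the price of breaking two sigma bonds at once would be offset only in part by the small gas fragment and the conjugated product.

Where should the transition state lie? The forecaster pictured one bond nearly gone and the other only beginning to break. It assumed that the product would not lie strongly downhill. It concluded that the transition state would sit in the middle of the path.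

Now the energies. Unless something else is named, an energy here is a free energy (low modes after Grimme, 1 M) at ωB97M-V/def2-TZVP on geometries from B3LYP-D3(BJ)/def2-SVP in the gas phase and a barrier is counted from the reactant at its lowest located minimum. Between the two sides of the step stands a 10.3 kcal/mol reaction energy between the separate, relaxed molecules of the two sides, in free energy (low modes after Grimme, 1 M) at ωB97M-V/def2-TZVP//B3LYP-D3(BJ)/def2-SVP in the gas phase. For the step itself the calculation arrives at a barrier that comes to 37.3 kcal/mol above the reactant at its lowest located minimum, in free energy (low modes after Grimme, 1 M) at ωB97M-V/def2-TZVP//B3LYP-D3(BJ)/def2-SVP in the gas phase. The blind forecast of 31.0 kcal/mol for the barrier in free energy (low modes after Grimme, 1 M) above the reactant at its lowest located minimum at ωB97M-V/def2-TZVP//B3LYP-D3(BJ)/def2-SVP in the gas phase proved 6.3 kcal/mol too low.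

How long is the bond to nitrogen at the top of the path? The optimised structures have N3-C5 at 1.40 Å at the reactant end of the path and N3-C5 at 2.10 Å at the transition state. The forecast of 1.52 Å for N3-C5 proved 0.58 Å too short.

And the bond from C5 to the ketone carbon? Here the path runs from C5-C4 at 1.56 Å at the reactant end of the path to C5-C4 at 2.16 Å at the transition state. The forecast of 2.15 Å for C5-C4 proved 0.01 Å too short, which counts as a hit.

What has happened to the bonding at that point? By bond order is meant the Wiberg bond order in the IAO basis, by charge the IAO charge, at B3LYP-D3(BJ)/def2-SVP. The bond order of N3-C5 at the transition state, 0.29, and that of C5-C4, 0.31, are about the same. The leaving unit has C5-O2 with a bond order of 2.35 at the transition state. The remaining chain has N3-C6 with a bond order of 1.76, C4-C9 with a bond order of 1.41 and C9-C6 with a bond order of 1.10.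

How much of the way have the breaking bonds come? N3-C5 has covered 75% of the way to its product bond order. C5-C4 has covered 65% of the way to its product bond order. On average the two breaking bonds stand at 70% of their change in bond order. The pair shows a synchronicity of 0.93 at the transition state. The bonds thus break more evenly than in the forecaster's picture of one nearly gone and the other only beginning to break. The path runs in one stage.

Where on the path, then, does the transition state stand? The blind forecast that the transition state would be central does not hold: this is a late transition state.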